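In `N[NH:8][CH2:6][CH2:1][CH:9]=O` the chain runs from a hydrazine end to an aldehyde end. N8 carries one hydrogen and the terminal amino group, and it is bonded to the methylene carbon C6. C6 is joined to a second methylene carbon, C1, and C1 is joined to the formyl carbon C9, which bears the carbonyl oxygen and one hydrogen.

What has to change to reach `[CH2:1]=[CH2:6]` and `N[NH:8][CH:9]=O`? The two methylene carbons leave as ethene, and the nitrogen ends up on the formyl carbon. So C6-N8 breaks, C1-C9 breaks, and N8-C9 forms, while C6-C1 rises to a double bond. The whole step is `N[NH:8][CH2:6][CH2:1][CH:9]=O>>[CH2:1]=[CH2:6].N[NH:8][CH:9]=O`.

Which atoms take part at the saddle point? They are N8, C6, C1 and C9, and at the transition state they form a ring of four atoms. The amino group on N8 and the oxygen on C9 stay attached throughout.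

How high is the climb to that ring, and where do the products lie against the reactant? A convention comes before any energy: energies are given in electronic energy at B3LYP-D3(BJ)/def2-SVP in the gas phase, unless something else is named, and a barrier is counted from the minimum at the reactant end of the path. The geometry's own level yields a 53.1 kcal/mol barrier in electronic energy above the minimum at the reactant end of the path at B3LYP-D3(BJ)/def2-SVP in the gas phase. For the two ends of the path, the same level has a reaction energy of 0.3 kcal/mol in electronic energy between the minima at the two ends of the path at B3LYP-D3(BJ)/def2-SVP in the gas phase.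

What does the number become when other levels are applied as single points on those optimised structures? Take the neighbour in name to begin with. The calculation finds a 54.0 kcal/mol barrier in electronic energy above the minimum at the reactant end of the path at B3LYP/def2-SVP//B3LYP-D3(BJ)/def2-SVP in the gas phase, with a reaction energy of -0.3 kcal/mol in electronic energy between the minima at the two ends of the path at B3LYP/def2-SVP//B3LYP-D3(BJ)/def2-SVP in the gas phase. As for the difference, set against B3LYP-D3(BJ)/def2-SVP, B3LYP/def2-SVP//B3LYP-D3(BJ)/def2-SVP moves the barrier, counted from the minimum at the reactant end of the path, by 0.9 kcal/mol, which counts as about the same, both in electronic energy in the gas phase.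

What of the next level by name? Its result is a 57.5 kcal/mol barrier in electronic energy above the minimum at the reactant end of the path at M06-2X/def2-TZVP//B3LYP-D3(BJ)/def2-SVP in the gas phase, beside a reaction energy of 1.8 kcal/mol in electronic energy between the minima at the two ends of the path at M06-2X/def2-TZVP//B3LYP-D3(BJ)/def2-SVP in the gas phase. Set against B3LYP-D3(BJ)/def2-SVP, M06-2X/def2-TZVP//B3LYP-D3(BJ)/def2-SVP raises the barrier, counted from the minimum at the reactant end of the path, by 4.4 kcal/mol, both in electronic energy in the gas phase.

One level remains. Here the computed values are a 57.6 kcal/mol barrier in electronic energy above the minimum at the reactant end of the path at ωB97M-V/def2-TZVP//B3LYP-D3(BJ)/def2-SVP in the gas phase and a reaction energy of 2.2 kcal/mol in electronic energy between the minima at the two ends of the path at ωB97M-V/def2-TZVP//B3LYP-D3(BJ)/def2-SVP in the gas phase. Set against B3LYP-D3(BJ)/def2-SVP, ωB97M-V/def2-TZVP//B3LYP-D3(BJ)/def2-SVP raises the barrier, counted from the minimum at the reactant end of the path, by 4.5 kcal/mol, both in electronic energy in the gas phase.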